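Student: For this beta-lactam, how high is the barrier, and where does the transition state lie?

Tutor: Let us take it slowly and begin with the drawing. Here is the step: `C[N:5]1[CH2:1][C@@:6](C)(c2cc(F)cc(F)c2)[C:3]1=O>>C[N:5]=[C:3]=O.C[C:6](c1cc(F)cc(F)c1)=[CH2:1]`. The ring on the left has four atoms. Going round it, you meet N5, C1, C6 and C3, and then N5 again. N5 carries a methyl group outside the ring. C1 is a methylene carbon with its two hydrogens and no other group. C6 has no hydrogen at all: it bears a methyl group and a phenyl ring with two fluorine atoms, each meta to the point of attachment, and the drawing fixes its configuration. C3 is the carbonyl carbon, with its oxygen outside the ring, and it stands between N5 and C6.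

Now look at the right side. One product holds N5 with its methyl group and C3 with its oxygen. The other holds C6 with its methyl group and fluorinated phenyl ring, and C1 with its two hydrogens.

As drawn, from left to right, this step is a [2+2] cycloreversion of a beta-lactam to an alkene and an isocyanate.

You can now read off the bond changes. Two ring bonds must break, C6-C3 and C1-N5. Each of them joins an atom of the alkene part to an atom of the isocyanate part. C6-C1 rises to a double bond in the alkene, and N5-C3 rises to a double bond in the isocyanate.

The drawing gives no energies, so two conventions come in here. Unless something else is named, an energy here is an electronic energy at B3LYP-D3(BJ)/def2-SVP in the gas phase and a barrier is counted from the minimum at the reactant end of the path. Likewise, by bond order is meant the Wiberg bond order in the IAO basis, by charge the IAO charge. The path has a single stage.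

Now follow the path from the reactant end. Watch C6-C3 and C1-N5: at 23% of the stretch of the path in which the bonds change, the electronic energy at B3LYP-D3(BJ)/def2-SVP in the gas phase is 33.7 kcal/mol above the minimum at the reactant end of the path, with C6-C3 at 1.63 Å (bond order 0.80), C1-N5 at 1.86 Å (0.79).

How high is the barrier? The calculation gives a 55.2 kcal/mol barrier at B3LYP-D3(BJ)/def2-SVP in the gas phase, in electronic energy, above the minimum at the reactant end of the path, and beside it stands a 58.2 kcal/mol barrier at ωB97M-V/def2-TZVP//B3LYP-D3(BJ)/def2-SVP in the gas phase, in electronic energy, above the minimum at the reactant end of the path.

Where does the transition state lie? The two breaking bonds have made 64% of their change in bond order at the transition state, on average: by that measure (under 40% early, over 60% late) it is late; where it lies on the way, in per cent of the stretch, is another measure. By the other measure, the transition state is reached at 64% of the stretch of the path in which the bonds change. Now read C6-C3 and C1-N5 there: at 64% of the stretch of the path in which the bonds change, the electronic energy at B3LYP-D3(BJ)/def2-SVP in the gas phase is 55.2 kcal/mol above the minimum at the reactant end of the path, with C6-C3 at 1.98 Å (bond order 0.37), C1-N5 at 2.14 Å (0.29).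

The point at 64% of that stretch is not the path's end: its energy stands 47.6 kcal/mol above the minimum at the product end of the path. The step carries a 7.6 kcal/mol reaction energy at B3LYP-D3(BJ)/def2-SVP in the gas phase, in electronic energy, between the minima at the two ends of the path.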